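Exam question: for the step `Clc1ccccc1[C@H:7]([CH:4]=[CH2:9])[O:2][C:6](C(Cl)(Cl)Cl)=[NH:5]>>Clc1ccccc1/[CH:7]=[CH:4]\[CH2:9][NH:5][C:6](C(Cl)(Cl)Cl)=[O:2]`, which bonds change, in what sequence, and how high is the barrier?

C7 carries the ortho-chlorophenyl ring and O2, and it is bonded to C4, which is joined by a double bond to C9, a methylene end. O2 is bonded to C6, and C6 carries the trichloromethyl group and a double bond to N5, which bears one hydrogen.

As drawn, from left to right, this step is a [3,3]-sigmatropic rearrangement of an allylic imidate to an amide (the Overman type).

As drawn, N5-C9 forms and O2-C7 breaks. C6-O2 and C7-C4 each rise to a double bond, while N5-C6 and C4-C9 each drop to a single bond. The reacting atoms O2, C7, C4, C9, N5 and C6 form a ring of six atoms at the transition state, a chair.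

The forecaster reasoned that the aryl ring on C7 would stabilize positive character developing at that carbon. From the structures one would then expect O2-C7 to break ahead of the formation of N5-C9. The forecaster expected a path in one stage, with a single transition state and no intermediate. The forecaster judged that the transition state would be central because the six-membered array would have to be substantially developed before the new bond could form. The forecaster thought that benzylic activation at C7 and the aryl conjugation developing in the alkene would help to keep the barrier down.

The conventions come next. The level is B3LYP-D3(BJ)/def2-SVP in the gas phase and the energies are given in electronic energy, unless something else is named; a barrier is counted from the minimum at the reactant end of the path. Bond orders are Wiberg bond orders in the IAO basis.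

Start with N5-C9 and O2-C7. At 1% of the stretch of the path in which the bonds change the electronic energy at B3LYP-D3(BJ)/def2-SVP in the gas phase is 18.4 kcal/mol above the minimum at the reactant end of the path, with N5-C9 at 2.67 Å (bond order 0.03), O2-C7 at 1.51 Å (0.82).

Where does the transition state lie? The transition state comes at 42% of the stretch of the path in which the bonds change. The blind forecast that the transition state would be central holds: the two forming and breaking bonds have made 42% of their change in bond order at the transition state, on average: by that measure (under 40% early, over 60% late) it is central; where it lies on the way, in per cent of the stretch, is another measure.

Now the height of the barrier. The calculation gives a barrier of 37.2 kcal/mol in electronic energy above the minimum at the reactant end of the path at ωB97M-V/def2-TZVP//B3LYP-D3(BJ)/def2-SVP in the gas phase. Beside it stands a barrier of 29.4 kcal/mol in electronic energy above the minimum at the reactant end of the path at B3LYP-D3(BJ)/def2-SVP in the gas phase. The blind forecast of 27.0 kcal/mol for the barrier in electronic energy above the minimum at the reactant end of the path at B3LYP-D3(BJ)/def2-SVP in the gas phase came out 2.4 kcal/mol too low.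

Do O2-C7 and N5-C9 change together or one after the other? The blind forecast that O2-C7 would change before N5-C9 along the path holds: along the path O2-C7 changes before N5-C9. O2-C7 reaches half of its change at 34% of the stretch of the path in which the bonds change, and N5-C9 reaches half of its change at 63% of that stretch.

As for the number of stages, the blind forecast that the path would run in one stage holds: the path runs in one stage.

Now N5-C9 and O2-C7 once more. At 75% of the stretch of the path in which the bonds change the electronic energy at B3LYP-D3(BJ)/def2-SVP in the gas phase is 18.2 kcal/mol above the minimum at the reactant end of the path, with N5-C9 at 1.90 Å (bond order 0.67), O2-C7 at 2.33 Å (0.08).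

The point at 75% of that stretch is not the path's end: its energy stands 40.8 kcal/mol above the minimum at the product end of the path. The step has a -22.6 kcal/mol reaction energy in electronic energy between the minima at the two ends of the path at B3LYP-D3(BJ)/def2-SVP in the gas phase.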